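Read from its left side, the drawing `FC(F)[C:3]#[N+:7][CH-:2]/[CH:6]=[CH:1]\[CH3:9]>>FC(F)/[CH:3]=[N:7]/[CH:2]=[CH:6]\[CH:1]=[CH2:9]` shows a difluoromethyl group on C3, and C3 is triply bonded to N7, which carries the formal positive charge. Next to N7 stands C2 with the formal negative charge. From C2 a chain runs through C6 to C1, and a double bond joins C6 and C1. On C1 sits a methyl group, with C9 as its carbon and H9 as one of its three hydrogens. On the right side the former H9 stands on C3, which keeps its difluoromethyl group and has a double bond to N7. N7 is neutral there, and the chain of C2, C6, C1 and C9 carries two double bonds.

The step drawn here, read from left to right, is a [1,6] shift of hydrogen from a methyl group, cis to the dipole on the far carbon of the vinyl group, to the nitrile carbon of a C-vinyl nitrile ylide, giving a 2-azatriene.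

The drawing alone says what must change. H9-C9 breaks and H9-C3 forms. C9-C1 rises to a double bond, C6-C2 rises to a double bond, and C1-C6 drops to a single bond. C9 becomes the methylene end of the chain. Nothing is drawn to change on the difluoromethyl group.

Two conventions stand behind all that comes. By bond order is meant the Wiberg bond order in the IAO basis, by charge the IAO charge. Unless something else is named, barriers are counted from the minimum at the reactant end of the path and given in electronic energy, in the gas phase, at B3LYP-D3(BJ)/def2-SVP.

The atom to watch along the path is H9, with its bonds to C3 and C9. 2% into the stretch of the path in which the bonds change, the electronic energy at B3LYP-D3(BJ)/def2-SVP in the gas phase stands at 5.4 kcal/mol above the minimum at the reactant end of the path; H9-C3 is 2.07 Å long (bond order 0.05), H9-C9 is 1.11 Å long (0.90).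

Counted along the chain from C3 through N7, C2, C6 and C1, C9 is the sixth atom. How high is the barrier for the passage of H9 from C9 to C3? The calculation finds an 11.9 kcal/mol barrier at B3LYP-D3(BJ)/def2-SVP in the gas phase, in electronic energy, above the minimum at the reactant end of the path. Beside it stands a 14.8 kcal/mol barrier at ωB97M-V/def2-TZVP//B3LYP-D3(BJ)/def2-SVP in the gas phase, in electronic energy, above the minimum at the reactant end of the path.

Where along the stretch does the transition state lie? 56% of the stretch of the path in which the bonds change lies before the transition state.

And how far have the bonds to H9 changed there? The two forming and breaking bonds have made 42% of their change in bond order at the transition state, on average: by that measure (under 40% early, over 60% late) it is central; where it lies on the way, in per cent of the stretch, is another measure. The path runs in one stage.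

Look again at H9 and its bonds to C3 and C9. 56% into the stretch of the path in which the bonds change, the electronic energy at B3LYP-D3(BJ)/def2-SVP in the gas phase stands at 11.9 kcal/mol above the minimum at the reactant end of the path; H9-C3 is 1.43 Å long (bond order 0.38), H9-C9 is 1.29 Å long (0.55). At 56% of that stretch the path is not yet at its end: the energy there lies 29.7 kcal/mol above the minimum at the product end of the path. The step comes with a reaction energy of -17.8 kcal/mol at B3LYP-D3(BJ)/def2-SVP in the gas phase, in electronic energy, between the minima at the two ends of the path.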